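The reaction `[N-:8]=[N+:4]=[O:2].Cc1ccc([C:7]#[C:3]C)cc1>>Cc1ccc(-[c:7]2[o:2][n:4][n:8][c:3]2C)cc1` starts from an alkyne whose two carbons carry different groups: C7 bears a phenyl ring with a methyl group para to the alkyne, and C3 bears a methyl group. The step drawn here, read from left to right, is a 1,3-dipolar cycloaddition of nitrous oxide to an alkyne. Nitrous oxide is drawn as a chain of three atoms, N8, N4 and O2, with a formal negative charge on the terminal N8, a formal positive charge on the central N4 and no formal charge on the terminal O2. Two bonds form: O2-C7 and N8-C3. O2-N4 drops to a single bond. C7-C3, drawn as a triple bond in the alkyne, is a ring bond in the product. The product `Cc1ccc(-[c:7]2[o:2][n:4][n:8][c:3]2C)cc1` contains a new five-membered ring of O2, N4, N8, C3 and C7 and carries no formal charges; C7 now bears the ring oxygen O2 beside its aryl group, and C3 bears the ring nitrogen N8 beside its methyl group.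

The geometries come from B3LYP-D3(BJ)/def2-SVP; the barriers, electronic energies in the gas phase, count from the separated molecules. This step's barrier reads 24.4 kcal/mol at B3LYP-D3(BJ)/def2-SVP and 27.4 kcal/mol at B3LYP-D3(BJ)/def2-TZVP, a move by +3.0 kcal/mol. The moves of 119 steps computed alike in its class have the median +3.2 kcal/mol; the middle eight tenths reach from +2.9 kcal/mol to +3.5 kcal/mol: this step lies inside that span. What carries over to a next step computed alike is the barrier at B3LYP-D3(BJ)/def2-SVP plus the class's median, with an allowance of 0.3 kcal/mol, as an estimate of the barrier at B3LYP-D3(BJ)/def2-TZVP: eight of ten or more of the steps counted came within the allowance. Taken as it is, this step's barrier at B3LYP-D3(BJ)/def2-SVP misses the one at B3LYP-D3(BJ)/def2-TZVP by 3.0 kcal/mol; adding the median gives 27.6 kcal/mol and leaves 0.2 kcal/mol: within the allowance. This step belongs to the 119 steps counted.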